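In the reaction `CN(O[CH:4](C)[OH:2])[CH:9]=[O:1]>>CN(O[C:4](C)=[O:2])[CH2:9][OH:1]`, a methyl group, a formyl group and an oxygen atom sit on one nitrogen, and that oxygen bridges the nitrogen to C4, which also bears a methyl group, the hydroxyl group O2-H2 and the hydrogen H4. A carbon-hydrogen bond forms, a hydrogen-oxygen bond forms, a carbon-hydrogen bond breaks, a hydrogen-oxygen bond breaks, a carbon-oxygen single bond becomes a double bond and a carbon-oxygen double bond becomes a single bond: this step and the other members of its class, steps that start from one molecule, taken from two public data sets and computed anew, share this pattern of bonds. In the steps of one class the same bonds change and the same ones share an atom; the members have at most 10 non-hydrogen atoms. The reactant is a formamide with a hemiacetal carbon on its nitrogen-bound oxygen: C4 carries two oxygens, the hydroxyl oxygen O2 and the bridging oxygen. C9 is the formyl carbon, bound to nitrogen, to one hydrogen and by a double bond to O1. Two hydrogens change their partners: C4-H4 breaks and C9-H4 forms, while O2-H2 breaks and O1-H2 forms. C4-O2 rises to a double bond, and C9-O1 drops to a single bond. At the saddle point the reacting atoms C4, H4, C9, O1, H2 and O2 form a ring of six atoms. The product holds two new groups: C4 is now the carbonyl carbon of an acetyl group on the bridging oxygen, and C9 is now a hydroxymethyl carbon on nitrogen, bearing the former H4, its formyl hydrogen and the hydroxyl group O1-H2. Both barriers count from the minimum at the reactant end of the path, at B3LYP-D3(BJ)/def2-SVP in the gas phase, with geometries and harmonic frequencies of that level; in this class one molecule passes through the saddle point. To the electronic barrier is added the change in zero-point energy, the energy that a molecule's vibrations keep even at absolute zero. A correction of -4.5 kcal/mol leads from this step's barrier of 52.7 kcal/mol in electronic energy to 48.2 kcal/mol with zero-point energy. Over 76 counted steps of the class: a median correction of -4.2 kcal/mol, -5.1 kcal/mol to -3.3 kcal/mol for four in five; this step's correction lies inside that range. With 4.2 kcal/mol taken off, the electronic barrier met the barrier with zero-point energy within 0.9 kcal/mol in at least four of five counted steps; the same serves for a further step of the class. Here: 48.5 kcal/mol with the median correction, 48.2 kcal/mol by the calculation: 0.3 kcal/mol apart, inside the margin.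

How often such an estimate holds was counted on some computed cases of the class; for further cases it may hold less often.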